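I start with the drawing: `C/[N:1]=[CH:6]/[O:9][c:2]1ccc(-c2ccc(F)cc2)cn1>>C[N:1]([CH:6]=[O:9])[c:2]1ccc(-c2ccc(F)cc2)cn1`. N1 carries a methyl group and is double-bonded to C6. C6 holds one hydrogen and is joined to O9. O9 links C6 to C2. C2 is a carbon of a six-membered ring, with the ring nitrogen right beside it. The carbon across that ring from C2 bears the fluorophenyl group. On the right of the arrow, N1 is bonded to C2 and O9 is bonded to C6 alone.

The step drawn here, read from left to right, is a Chapman rearrangement.

I read the changes off the two sides. C2-N1 forms. C2-O9 breaks. C6-N1 drops to a single bond. O9-C6 rises to a double bond. The saddle point and the minima on both sides were optimised at B3LYP-D3(BJ)/def2-SVP. Every other level here is a single point on those structures. How high is the saddle point at the geometry's own level? What does each other level give? What is the reaction energy at each? How far does each barrier stand from the first one?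

I take the barriers now. Unless something else is named, barriers are counted from the reactant at its lowest located minimum and given in electronic energy, in the gas phase, at B3LYP-D3(BJ)/def2-SVP. On that footing the calculation gives a barrier of 39.8 kcal/mol in electronic energy above the reactant at its lowest located minimum at B3LYP-D3(BJ)/def2-SVP in the gas phase. Next comes a barrier of 39.1 kcal/mol in electronic energy above the reactant at its lowest located minimum at B3LYP-D3(BJ)/def2-TZVP//B3LYP-D3(BJ)/def2-SVP in the gas phase. Now I change the functional and leave the basis set. That brings a barrier of 37.8 kcal/mol in electronic energy above the reactant at its lowest located minimum at PBE0-D3(BJ)/def2-TZVP//B3LYP-D3(BJ)/def2-SVP in the gas phase. A further functional on that basis set brings a barrier of 39.6 kcal/mol in electronic energy above the reactant at its lowest located minimum at ωB97M-V/def2-TZVP//B3LYP-D3(BJ)/def2-SVP in the gas phase. Two levels remain, and each has its own functional and its own basis set. The first of them shows a barrier of 39.6 kcal/mol in electronic energy above the reactant at its lowest located minimum at ωB97X-D/6-311+G(d,p)//B3LYP-D3(BJ)/def2-SVP in the gas phase. The second shows a barrier of 43.5 kcal/mol in electronic energy above the reactant at its lowest located minimum at M06-2X/6-31G(d)//B3LYP-D3(BJ)/def2-SVP in the gas phase.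

Where does the product lie? I walk through the same levels in the same order. I begin with a reaction energy that comes to -24.0 kcal/mol in electronic energy between the reactant and the product, each at its lowest located minimum at B3LYP-D3(BJ)/def2-SVP in the gas phase. Then I have a reaction energy that comes to -22.4 kcal/mol in electronic energy between the reactant and the product, each at its lowest located minimum at B3LYP-D3(BJ)/def2-TZVP//B3LYP-D3(BJ)/def2-SVP in the gas phase. The other two functionals on that basis set give a reaction energy that comes to -23.2 kcal/mol in electronic energy between the reactant and the product, each at its lowest located minimum at PBE0-D3(BJ)/def2-TZVP//B3LYP-D3(BJ)/def2-SVP in the gas phase and a reaction energy that comes to -22.0 kcal/mol in electronic energy between the reactant and the product, each at its lowest located minimum at ωB97M-V/def2-TZVP//B3LYP-D3(BJ)/def2-SVP in the gas phase. The remaining pair shows a reaction energy that comes to -24.3 kcal/mol in electronic energy between the reactant and the product, each at its lowest located minimum at ωB97X-D/6-311+G(d,p)//B3LYP-D3(BJ)/def2-SVP in the gas phase and a reaction energy that comes to -21.5 kcal/mol in electronic energy between the reactant and the product, each at its lowest located minimum at M06-2X/6-31G(d)//B3LYP-D3(BJ)/def2-SVP in the gas phase.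

Back to the barriers, each set against the geometry's own level. I start with the basis set alone. From B3LYP-D3(BJ)/def2-SVP to B3LYP-D3(BJ)/def2-TZVP//B3LYP-D3(BJ)/def2-SVP the barrier, counted from the reactant at its lowest located minimum, moves by 0.7 kcal/mol: the two values count as about the same; both barriers are in electronic energy in the gas phase. Then I turn to the functionals that share that basis set. From B3LYP-D3(BJ)/def2-SVP to PBE0-D3(BJ)/def2-TZVP//B3LYP-D3(BJ)/def2-SVP the barrier, counted from the reactant at its lowest located minimum, falls by 2.0 kcal/mol; both barriers are in electronic energy in the gas phase. From B3LYP-D3(BJ)/def2-SVP to ωB97M-V/def2-TZVP//B3LYP-D3(BJ)/def2-SVP the barrier, counted from the reactant at its lowest located minimum, moves by 0.2 kcal/mol: the two values count as about the same; both barriers are in electronic energy in the gas phase. The remaining two levels close the round. From B3LYP-D3(BJ)/def2-SVP to ωB97X-D/6-311+G(d,p)//B3LYP-D3(BJ)/def2-SVP the barrier, counted from the reactant at its lowest located minimum, moves by 0.2 kcal/mol: the two values count as about the same; both barriers are in electronic energy in the gas phase. From B3LYP-D3(BJ)/def2-SVP to M06-2X/6-31G(d)//B3LYP-D3(BJ)/def2-SVP the barrier, counted from the reactant at its lowest located minimum, rises by 3.7 kcal/mol; both barriers are in electronic energy in the gas phase.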